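`CC(C)(C)[C:5]1([C:6](=O)[N:2]=[N+:9]=[N-:1])CCC1>>CC(C)(C)[C:5]1([N:2]=[C:6]=O)CCC1.[N:9]#[N:1]`

`O=[C:6]([N:2]=[N+:9]=[N-:1])[C:5]1(c2ccncc2)CCC1>>[N:1]#[N:9].O=[C:6]=[N:2][C:5]1(c2ccncc2)CCC1`

One class holds both reactions shown: taken from left to right as drawn, either one is a Curtius rearrangement.

The tert-butyl member and the 4-pyridyl member each have one molecule on the left-hand side and two on the right-hand side, and their reacting atoms carry the same labels. On the left-hand side of each stands an acyl azide on a four-membered carbocycle. C5 is the ring carbon that bears it: C5 is bonded to the carbonyl carbon C6, C6 to N2, and N2 to the chain of N9 and N1. On the right-hand side of each stand an isocyanate on that ring and a molecule of dinitrogen, made up of N9 and N1. The right-hand side has the bond C5-N2, absent from the left-hand side, and the bonds C5-C6 and N2-N9 are gone from it. C6-N2 is drawn single on the left and double on the right; N9-N1 is drawn double on the left and triple on the right.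

The one group that is changed stands on C5, itself an atom whose bonds change. In the tert-butyl member it is a tert-butyl group, bonded through its central carbon. In the 4-pyridyl member it is a 4-pyridyl group, bonded through a ring carbon. On the left-hand side C5 links this group to C6, and on the right-hand side to N2.

The four reaction energies are computed at B3LYP-D3(BJ)/def2-SVP for the gas phase; right-hand side less left-hand side, taken between the separate, relaxed molecules of the two sides: that is either member's reaction energy; two reaction energies within 1.0 kcal/mol of each other are too close to call; otherwise the more negative one is named as the lower; structures are not part of the comparison: reactants and products are those of B3LYP-D3(BJ)/def2-SVP, and so are the harmonic frequencies; each free energy is that of ideal gases at 1 atm and 298.15 K; where one molecule becomes two, vibration is traded for the free motion of a further molecule, and the entropy so gained puts the reaction energy in free energy below the electronic one.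

Taken in electronic energy, the reaction energy is -47.2 kcal/mol in the tert-butyl member's case and -43.5 kcal/mol in the 4-pyridyl member's: a difference of 3.7 kcal/mol, and the tert-butyl member lies lower.

The tert-butyl member has a reaction energy of -60.6 kcal/mol in free energy, the 4-pyridyl member one of -56.4 kcal/mol: a difference of 4.2 kcal/mol, and the tert-butyl member lies lower.

On paper, the 4-pyridyl member's reaction forwards and the tert-butyl member's backwards add up to an exchange, whose energy is the 4-pyridyl member's reaction energy less the tert-butyl member's.

The tert-butyl member's reaction energy shifts by -13.4 kcal/mol between electronic energy and free energy; the 4-pyridyl member's shifts by -12.9 kcal/mol; the difference reads +3.7 kcal/mol in electronic energy and +4.2 kcal/mol in free energy and so changes by 0.5 kcal/mol.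

For this class the count runs over 297 pairs, which draw on 203 reactions: the median shift of a reaction energy is 12.7 kcal/mol in size, the median change of a difference 0.4 kcal/mol; eight in ten differences change by 0.8 kcal/mol or less; for the 148 pairs that can be ranked in electronic energy, the ranking in free energy is the same in 126, reversed in none and too close to call in 22; this pair is one of the pairs counted for the class.

If a pair is a new one of this class, carry the difference in electronic energy over unchanged; eight times out of ten the difference in free energy lies within 0.8 kcal/mol of that; the lower member stays the lower in 126 of 148 pairs that can be ranked; a difference changes by 0.4 kcal/mol in the median, a reaction energy on its own shifts by 12.7 kcal/mol: at least twice as much; the 0.8 kcal/mol reflects how the differences scatter, not how accurate the harmonic treatment is.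

Carried over unchanged, this pair's difference would be off by 0.5 kcal/mol, within the 0.8 kcal/mol allowed; and the tert-butyl member keeps the lower reaction energy from electronic energy to free energy.

How often such an estimate holds was counted on some computed cases of the class; for further cases it may hold less often.

For steps of this kind the more reliable ωB97M-V/def2-TZVP puts the electronic reaction energy about 9 kcal/mol lower than B3LYP-D3(BJ)/def2-SVP does.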